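Bonds to make in `CCC[C:8]#[N+:3][S-:5].CC(C)(C)[C:7]#[CH:4]>>CCC[c:8]1[n:3][s:5][cH:4][c:7]1C(C)(C)C`: C8-C7 and S5-C4. Bonds to break outright: none.

The step drawn here, read from left to right, is a 1,3-dipolar cycloaddition of a nitrile sulfide to an alkyne.

C8-N3 and C7-C4 stay in place as links, but each is drawn triple on the left and as a ring bond on the right. Those four bonds are the whole list of changes.

Now the partners, one at a time. The nitrile sulfide `CCC[C:8]#[N+:3][S-:5]` is a chain of three reacting atoms, C8, N3 and S5, with N3 in the middle. C8 is triple-bonded to N3 and also carries a propyl group, an unbranched chain of three carbons. N3 bears the formal plus charge. S5 is a terminal atom, bonded to N3 alone, and bears the formal minus charge.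

The alkyne `[CH:4]#[C:7]C(C)(C)C` has C7 triple-bonded to C4. C7 carries a tert-butyl group, a quaternary carbon with three methyl groups on it. C4 is the terminal carbon and carries one hydrogen. The alkyne has two different ends, so the drawing picks one pairing out of two: C8 is joined to C7, the carbon with the tert-butyl group, and S5 is joined to C4, the carbon with the hydrogen. N3 gets no new partner and stays between C8 and S5.

What is new in the product is a five-membered ring made of C8, N3, S5, C4 and C7, with both formal charges gone. The propyl group on C8 and the tert-butyl group on C7 now stand on neighbouring ring atoms, and C4 keeps its hydrogen beside S5.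

In this class two molecules meet at the saddle point; level, geometries and harmonic frequencies: B3LYP-D3(BJ)/def2-SVP, gas phase; both barriers count from the separated molecules.

Added here is the change in zero-point energy, the energy that a molecule's vibrations keep even at absolute zero.

11.8 kcal/mol in electronic energy, 12.4 kcal/mol with zero-point energy: a correction of +0.6 kcal/mol.

Four in five of 337 counted reactions of the class show a correction from +0.3 kcal/mol to +0.8 kcal/mol, median +0.5 kcal/mol.

Among these reactions a correction of +0.5 kcal/mol brought the electronic barrier to the one with zero-point energy, within a margin of 0.3 kcal/mol, in at least four cases in five.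

Here: 11.8 kcal/mol plus 0.5 kcal/mol makes 12.3 kcal/mol, against 12.4 kcal/mol computed: 0.1 kcal/mol apart, inside the margin.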